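In `F[C:5]F.COC(=O)[C:2]([Si](C)(C)C)=[CH2:6]>>COC(=O)[C@@:2]1([Si](C)(C)C)[C:5](F)(F)[CH2:6]1` the bonds to make are C5-C6 and C5-C2, and C6-C2 drops to a single bond. As drawn, from left to right, this step is an addition of a singlet carbene to an alkene (cyclopropanation). C5 is the carbene carbon and carries the two fluorines. C2 carries the ester group and the trimethylsilyl group, and C6 is the methylene end of the alkene. The product `COC(=O)[C@]1([Si](C)(C)C)CC1(F)F` holds a three-membered ring.

Before I plan around a barrier, I want to know which barrier I am reading. How high is the climb to the saddle point where C5 bonds to both alkene carbons? What happens to that height when the kind of energy is swapped? And where does the count start?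

Here is the convention for what comes next: unless something else is named, barriers are counted from the separated molecules and given in electronic energy, in the gas phase, at ωB97M-V/def2-TZVP//B3LYP-D3(BJ)/def2-SVP. On that footing the calculation puts the climb at a 7.6 kcal/mol barrier in electronic energy above the separated molecules at ωB97M-V/def2-TZVP//B3LYP-D3(BJ)/def2-SVP in the gas phase.

That is the bare electronic figure, and I will walk away from it one term at a time. Zero-point energy is the first term, and the climb then stands at a 9.1 kcal/mol barrier in electronic energy with zero-point energy above the separated molecules at ωB97M-V/def2-TZVP//B3LYP-D3(BJ)/def2-SVP in the gas phase. Next comes an 8.5 kcal/mol barrier in enthalpy above the separated molecules at ωB97M-V/def2-TZVP//B3LYP-D3(BJ)/def2-SVP in the gas phase.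

The activation quantity that governs the rate of a step is the difference between the saddle point and the starting species with the thermal and entropy terms counted in. That quantity is the free energy of activation, and for the separated partners the calculation has a 20.8 kcal/mol barrier in free energy (harmonic, 1 atm) above the separated molecules at ωB97M-V/def2-TZVP//B3LYP-D3(BJ)/def2-SVP in the gas phase. The treatment of the low modes brings a 21.3 kcal/mol barrier in free energy (low modes after Grimme, 1 atm) above the separated molecules at ωB97M-V/def2-TZVP//B3LYP-D3(BJ)/def2-SVP in the gas phase. With the other standard state, the harmonic treatment stands at an 18.9 kcal/mol barrier in free energy (harmonic, 1 M) above the separated molecules at ωB97M-V/def2-TZVP//B3LYP-D3(BJ)/def2-SVP in the gas phase. The low-mode treatment on that same standard state has a 19.4 kcal/mol barrier in free energy (low modes after Grimme, 1 M) above the separated molecules at ωB97M-V/def2-TZVP//B3LYP-D3(BJ)/def2-SVP in the gas phase.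

Now the starting point. Up to here every count began with the two molecules apart. The two can also meet on the way in, and counted from that complex, the saddle point stands at a 10.4 kcal/mol barrier in electronic energy above the complex of the two partners at ωB97M-V/def2-TZVP//B3LYP-D3(BJ)/def2-SVP in the gas phase. The free-energy count from the same place comes to a 13.7 kcal/mol barrier in free energy (harmonic, 1 M) above the complex of the two partners at ωB97M-V/def2-TZVP//B3LYP-D3(BJ)/def2-SVP in the gas phase. How far apart do the two zeros lie? Here, counted from the complex of the two partners the barrier in electronic energy at B3LYP-D3(BJ)/def2-SVP in the gas phase is 5.7 kcal/mol higher than counted from the separated molecules. One caution: in a basis of this size each partner borrows the other's basis functions once the two are close, which lowers the complex and the transition state by a few kcal/mol against the separated molecules (basis-set superposition).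

The ring closure brings a -48.8 kcal/mol reaction energy in electronic energy between the minima at the two ends of the path at ωB97M-V/def2-TZVP//B3LYP-D3(BJ)/def2-SVP in the gas phase. The same path shows a -51.3 kcal/mol reaction energy in electronic energy between the minima at the two ends of the path at B3LYP-D3(BJ)/def2-SVP in the gas phase.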